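The bonds at stake in `C/[N:8]=[CH:6]/[O:3][CH2:9]CO>>C[N:8]([CH:6]=[O:3])[CH2:9]CO` are N8-C9, which forms, and O3-C9, which breaks. The methylene carbon C9 starts on O3 and ends on N8, while its other neighbour, the carbon that carries the hydroxyl group, stays attached to it. Two further bonds change in the same step: C6-O3 rises to a double bond and N8-C6 drops to a single bond. The methyl group on N8 keeps its bond. At the saddle point of this shift, the reacting atoms N8, C6, O3 and C9 form a ring of four atoms. That saddle point and the minima on both sides were optimised at B3LYP-D3(BJ)/def2-SVP, and every other level named here is a single point on those geometries. How high does the saddle point lie at the level of its own optimisation? What do the other levels give for the same structures, and how far do their numbers stand from the first one?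

Unless something else is named, an energy here is an electronic energy at B3LYP-D3(BJ)/def2-SVP in the gas phase, and a barrier is counted from the minimum at the reactant end of the path. For the passage of C9 from O3 to N8, the calculation finds a barrier of 53.9 kcal/mol in electronic energy above the minimum at the reactant end of the path at B3LYP-D3(BJ)/def2-SVP in the gas phase. The first single point on these structures comes to a barrier of 54.8 kcal/mol in electronic energy above the minimum at the reactant end of the path at B3LYP/def2-SVP//B3LYP-D3(BJ)/def2-SVP in the gas phase. A second single point yields a barrier of 61.1 kcal/mol in electronic energy above the minimum at the reactant end of the path at M06-2X/def2-TZVP//B3LYP-D3(BJ)/def2-SVP in the gas phase. The third comes out at a barrier of 56.8 kcal/mol in electronic energy above the minimum at the reactant end of the path at ωB97M-V/def2-TZVP//B3LYP-D3(BJ)/def2-SVP in the gas phase.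

Now the two ends of the path, one with the carbon-oxygen single bond at C6 and the other with the carbonyl group there. The optimised minima carry a reaction energy of -14.8 kcal/mol in electronic energy between the minima at the two ends of the path at B3LYP-D3(BJ)/def2-SVP in the gas phase. The single points, taken in the same order, begin with a reaction energy of -13.9 kcal/mol in electronic energy between the minima at the two ends of the path at B3LYP/def2-SVP//B3LYP-D3(BJ)/def2-SVP in the gas phase. Next stands a reaction energy of -14.4 kcal/mol in electronic energy between the minima at the two ends of the path at M06-2X/def2-TZVP//B3LYP-D3(BJ)/def2-SVP in the gas phase. The last of them is a reaction energy of -15.0 kcal/mol in electronic energy between the minima at the two ends of the path at ωB97M-V/def2-TZVP//B3LYP-D3(BJ)/def2-SVP in the gas phase.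

How far does each single point stand from the barrier at the level of the optimisation? Taking the levels in the same order once more, going from B3LYP-D3(BJ)/def2-SVP to B3LYP/def2-SVP//B3LYP-D3(BJ)/def2-SVP, in electronic energy in the gas phase, moves the barrier, counted from the minimum at the reactant end of the path, by 1.0 kcal/mol, which counts as about the same. For the second single point, going from B3LYP-D3(BJ)/def2-SVP to M06-2X/def2-TZVP//B3LYP-D3(BJ)/def2-SVP, in electronic energy in the gas phase, raises the barrier, counted from the minimum at the reactant end of the path, by 7.3 kcal/mol. And for the third, going from B3LYP-D3(BJ)/def2-SVP to ωB97M-V/def2-TZVP//B3LYP-D3(BJ)/def2-SVP, in electronic energy in the gas phase, raises the barrier, counted from the minimum at the reactant end of the path, by 2.9 kcal/mol.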